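What sits on the reacting atoms? On the left of the step stand `C/[CH:4]=[N+:7](/C)[O-:5]` and `COC[C:1](C(F)F)=[O:3]`, and on the right stands `COC[C@:1]1(C(F)F)[O:5][N:7](C)[C@@H:4](C)[O:3]1`. In the nitrone, C4 bears a methyl group and a hydrogen and is double bonded to N7. N7 bears a methyl group and the formal positive charge, and O5, bonded to N7, bears the formal negative charge. In the ketone, C1 bears a methoxymethyl group and a difluoromethyl group and is double bonded to O3.

As drawn, from left to right, this step is a 1,3-dipolar cycloaddition of a nitrone to a carbonyl group.

What stands one atom further out from C1? On one side there is the methylene carbon of the methoxymethyl group, which carries the methoxy oxygen. On the other side there is the carbon of the difluoromethyl group, which carries two fluorines and a hydrogen. The methyl group on C4 carries hydrogens alone, and so does the methyl group on N7.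

Which atom joins which? Two bonds form. C4-O3 joins the nitrone carbon to the ketone oxygen, and O5-C1 joins the nitrone oxygen to the ketone carbon. The drawing therefore pairs each carbon of one partner with an oxygen of the other. C4-N7 drops to a single bond, and O3-C1 drops to a single bond.

What does the product look like? It is a five-membered ring with three heteroatoms, two oxygens and one nitrogen, and it carries no formal charge. Going round the ring, the atoms run C1, O5, N7, C4, O3 and back to C1. C1 now has four neighbours: its two carbon groups, O3 and O5. C4 also has four: its methyl group, its hydrogen, N7 and O3. N7 still bears its methyl group. The product is drawn with a defined configuration at C1 and at C4.

What shape does the path take at the saddle point? The transition state is endo: the methoxymethyl group on C1 points to the side of N7, the middle atom of the dipole.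

How far a bond has come means the share that it has made of its change in Wiberg bond order between the path's two ends; energies are electronic, at B3LYP-D3(BJ)/def2-SVP, in the gas phase, counted from the complex of the two partners. 14.4 kcal/mol up to the saddle point, -4.9 kcal/mol from end to end of the path. The saddle point has C4-O3 at 2.01 Å (bond order 0.33) and O5-C1 at 1.74 Å (bond order 0.57).

The 35 steps of its class, computed alike, have a median of 47% for how far the two forming bonds have come at the saddle point, and eight of ten lie between 44% and 49%; here it is 47% on the mean: this step lies inside that span. Up to a reaction energy of -6.6 kcal/mol, their median, these steps make up the more downhill half, with saddle points at a median of 46%; the other half at 47%: within a point of each other: in this class the two halves do not part; this step is of the less downhill half. Its class beside two others computed alike, in the order of their median reaction energies; each gives that median and the median of how far the bonds have come at the saddle points: a 1,5-electrocyclisation of a C-vinyl azomethine ylide, 104 steps: -41.0 kcal/mol, 31%; a 1,3-dipolar cycloaddition of a diazo compound to an imine, 66 steps: -14.9 kcal/mol, 37%; this step's class, 35 steps: -6.6 kcal/mol, 47%. Eight of ten or more of the steps of this step's class keep within 3 points of its median; allow for as much on a next step of the class.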